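`C(C1[CH2:1][CH2:8]1)[CH:7]=[O:4]`

Let us take stock of the bonds, class. C7-H1 forms and O4-H8 forms; C1-H1 breaks and C8-H8 breaks. That is the whole list of bonds made and lost, and you can read it straight off the labelled reaction, `C(C1[CH2:1][CH2:8]1)[CH:7]=[O:4]>>C(C1[CH:1]=[CH:8]1)[CH2:7][OH:4]`.

Look at the reactant, `[O:4]=[CH:7]CC1[CH2:1][CH2:8]1`. It has a ring of three carbon atoms, and a methylene group links that ring to an aldehyde group. C1 and C8 are the two ring carbons that do not carry the side chain, and they are bonded to each other. H1 sits on C1 and H8 sits on C8. C7 is the aldehyde carbon and O4 is its oxygen. Now look at the product, `[OH:4][CH2:7]CC1[CH:1]=[CH:8]1`. H1 has gone to C7 and H8 has gone to O4, so the aldehyde has become an alcohol. C1-C8 rises to a double bond, and O4-C7 drops to a single bond. Which atoms take part, then? C1, H1, C7, O4, H8 and C8, and at the transition state these reacting atoms form a ring of six atoms.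

What is open? Where on the path does the transition state lie? How high is the barrier? And how do the bonds change along the path? We follow the path from the reactant end and take these questions as we reach them.

Two conventions are needed for that. On the bonding side, the charges are IAO charges and the bond orders are of Wiberg's kind, in the IAO basis. On the energy side, the level is B3LYP-D3(BJ)/def2-SVP in the gas phase and the energies are given in electronic energy, unless something else is named; a barrier is counted from the minimum at the reactant end of the path.

Begin near the start of the stretch, and keep your eyes on the two hydrogen atoms and on the distances to their new partners: 3% into the stretch of the path in which the bonds change, the electronic energy at B3LYP-D3(BJ)/def2-SVP in the gas phase stands at 21.4 kcal/mol above the minimum at the reactant end of the path; C7-H1 is 1.93 Å long (bond order 0.04), O4-H8 is 1.69 Å long (0.06), C1-H1 is 1.09 Å long (0.91), C8-H8 is 1.09 Å long (0.88).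

How do the four bonds to hydrogen change from here on? In the calculation, along the path the bonds change in one stage. And where is the top? Here the transition state comes at 53% of the stretch of the path in which the bonds change, and judged by how far the bond changes have come, the transition state is late.

Which of the two transfers has come further at that top? For the pair of new bonds, at the transition state, C7-H1 is less advanced than O4-H8. For the other pair, at the transition state, C1-H1 is less advanced than C8-H8.

How high is the top? The path's own answer is a 73.8 kcal/mol barrier in electronic energy above the minimum at the reactant end of the path at B3LYP-D3(BJ)/def2-SVP in the gas phase. A second energy on the same geometry yields a 78.2 kcal/mol barrier in electronic energy above the minimum at the reactant end of the path at ωB97M-V/def2-TZVP//B3LYP-D3(BJ)/def2-SVP in the gas phase.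

Now go on to the product end, and look at the same four bonds once again, this time with H1 at C7 and H8 at O4: 98% into the stretch of the path in which the bonds change, the electronic energy at B3LYP-D3(BJ)/def2-SVP in the gas phase stands at 52.6 kcal/mol above the minimum at the reactant end of the path; C7-H1 is 1.12 Å long (bond order 0.89), O4-H8 is 0.95 Å long (0.81), C1-H1 is 1.94 Å long (0.05), C8-H8 is 1.85 Å long (0.06).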